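What do the two sides of `[CH2:3]=[S+:5][O-:6].COC(=O)[C:8]#[C:4]c1ccccc1>>COC(=O)[C:8]1=[C:4](c2ccccc2)[O:6][S:5][CH2:3]1` hold, and which bonds between labelled atoms are new or gone on the product side?

The alkyne carbons carry one group each: C8 bears a methyl ester group, joined through its carbonyl carbon, and C4 bears a phenyl ring. The step drawn here, read from left to right, is a 1,3-dipolar cycloaddition of a sulfine (a thiocarbonyl oxide) to an alkyne.

The sulfine `[CH2:3]=[S+:5][O-:6]` is a chain of three atoms. C3 is a methylene carbon with two hydrogens, drawn double-bonded to S5, and S5 is drawn single-bonded to O6. S5 has a formal positive charge and O6 a formal negative charge. The alkyne `COC(=O)[C:8]#[C:4]c1ccccc1` has the triple bond C8-C4 between its ester group and its phenyl ring. The two ends of the sulfine chain, C3 and O6, are the atoms that take up the alkyne carbons, with S5 as the middle atom: C3 meets the carbon with the ester group, and O6 meets the carbon with the phenyl ring.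

The right side is one molecule, `COC(=O)[C:8]1=[C:4](c2ccccc2)[O:6][S:5][CH2:3]1`, drawn with no formal charges. It is a five-membered ring made of C3, C8, C4, O6 and S5. Two bonds form: C3-C8 and O6-C4. Of the bonds drawn on the left, none is lost outright. C3-S5 drops to a single bond, which leaves C3 as a ring methylene carbon between S5 and C8. C8-C4, a triple bond on the left, is drawn as the double bond of the ring.

The energies are electronic, in the gas phase; the geometries come from B3LYP-D3(BJ)/def2-SVP and stay the same at both levels; reaction energies are differences between the separate, relaxed molecules of the two sides. This step's reaction energy reads -70.1 kcal/mol at B3LYP-D3(BJ)/def2-SVP and -49.4 kcal/mol at B3LYP-D3(BJ)/def2-TZVP: a shift of +20.7 kcal/mol. Among the 679 steps counted for this class, the median shift is +19.0 kcal/mol, with eight of ten between +17.7 kcal/mol and +20.7 kcal/mol; this step, one of those counted, lies at the upper end of that span. As to a further step of the class, its reaction energy at B3LYP-D3(BJ)/def2-SVP plus 19.0 kcal/mol stands for the one at B3LYP-D3(BJ)/def2-TZVP, usually to within 1.7 kcal/mol, that span's farthest reach from its median; it is the shift's spread that the margin measures: how near either level comes to the true value is another matter. Applied to this step, the rule turns -70.1 kcal/mol into -51.1 kcal/mol (plus 19.0 kcal/mol), against -49.4 kcal/mol at B3LYP-D3(BJ)/def2-TZVP, a gap of 1.7 kcal/mol, inside the margin.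

How often such an estimate holds was counted on some computed cases of the class; for further cases it may hold less often.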